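How high is the barrier when an amide axis turns? I take the drawings first. The first is `C(N(C)C)[CH2:2][N:7]([C:5](=[O:4])/[CH:3]=[CH:6]/c1ccc(O)cc1)[CH2:1][C@H]1CN(CCC1)C1Cc2ccccc2C1`, molecule A. The second is `c1ccc(/C=C2\[CH2:12][N:14]([C:8]([CH2:13][CH2:11]C(O)=O)=[O:10])[CH2:9]/C(=C\c3ccccc3F)C2=O)c(F)c1`, molecule B. In each the step is a turn around the bond from carbon to nitrogen in a tertiary amide. I look for what is alike. In each, a carbonyl carbon holds an oxygen and one further carbon, and the nitrogen on the axis holds two carbons. Then I look for what differs. In molecule A, C1 and C2 belong to open chains: C2 leads to a dimethylamino end, and C1 leads to a piperidine ring carrying an indane group. In molecule B, C9 and C12 are ring members, tied together in a piperidinone that bears two fluorobenzylidene arms. The acyl sides differ too. C5 joins the alkene carbon C3, whose partner C6 holds a hydroxyphenyl ring. C8 joins the methylene carbon C13, which starts a chain ending in a carboxylic acid. Now I want numbers, and I note their origin. The origin of both geometries and energies is a neural network potential named OrbMol v2. I begin with molecule A. The measure is gas-phase electronic energy, from the first minimum. I write down a climb of 11.5 kcal/mol to the saddle point for molecule A. Each barrier comes from one starting conformer only. Counted from the start, the final form of molecule A is 4.4 kcal/mol higher. I also note a return barrier of molecule A of 7.1 kcal/mol. Then I follow the atoms. The side of O4 of molecule A is held by C1 at the start and by C2 at the end. The torsion O4-C5-N7-C2 of molecule A reads 62° in the transition state, against about 155° at the start and about 10° at the end. At the start the dihedral angle O4-C5-N7-C1 of molecule A is about -10°, at the transition state -68°, at the end about 175°. At the saddle point C1 and C2 of molecule A straddle the carbonyl plane and lean toward O4. I check the axis and its nitrogen. C5-N7 of molecule A moves from 1.37 Å through 1.44 Å in the transition structure to 1.36 Å. At the saddle point the sum of the three bond angles at N7 of molecule A comes to about 340°; it is 358° at the start and 358° at the end. I move outward along the acyl side. At the saddle point C5-C3 of molecule A comes to 1.47 Å; it is 1.49 Å at the start and 1.49 Å at the end. The tilt about C5-C3, counted from flat, of molecule A is about 50° at the start, about 0° in the transition structure and about 60° at the end. I list what travels with the axis. N7-C1 of molecule A turns as well on the way. The group joined through C5-C3 of molecule A turns as well. I turn to molecule B. I get a climb of 16.7 kcal/mol to the saddle point for molecule B. The second minimum of molecule B sits 2.1 kcal/mol above the first. I add a barrier of 14.6 kcal/mol for the way back of molecule B. The same atom count comes next. The side of O10 of molecule B is held by C12 at the start and by C9 at the end. The torsion angle O10-C8-N14-C12 of molecule B is about 0° at the start, 71° at the saddle and about 165° at the end. At the start the torsion angle O10-C8-N14-C9 of molecule B is about -160°, at the saddle point -55°, at the end about 10°. At the saddle point both groups on N14 of molecule B lean toward O10, one on each face of the carbonyl plane. I go through the bonds in turn. C8-N14 of molecule B moves from 1.36 Å through 1.44 Å at the saddle to 1.37 Å. At the transition state the total of the bond angles around N14 of molecule B comes to about 335°; it is 357° at the start and 356° at the end. C8-C13 of molecule B is 1.52 Å at the start, 1.51 Å in the transition state and 1.52 Å at the end. At the start C8-O10 of molecule B is 1.22 Å, at the transition state 1.20 Å, at the end 1.22 Å. I finish with the chain. The dihedral angle C11-C13-C8-O10 of molecule B reads 24° in the transition structure, against about 55° at the start and about 10° at the end. A turn about C13-C8 of molecule B comes with the motion. I step back and recall the method. The potential imitates ωB97M-V/def2-TZVPD. I keep one limit in view. A single transition state was found for each molecule, and others may exist. Now I set the pair side by side. Molecule B has the higher barrier, 5.2 kcal/mol above that of molecule A. I hold on to one caution. These are different molecules, so a gap in barrier need not come from the axis alone.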